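On seeing the two structures, the forecaster thought of a cycloaddition in which the two new bonds would not form evenly. Let us retell that before we look at anything computed. The forecaster mistook the methylene carbon of the charged carbon-nitrogen-oxygen unit for the nucleophilic end, which in a nitrone such as this is the oxygen. It reasoned that the trifluoroacetyl group would polarise the alkene, so that the terminal alkene carbon should be the electron-poor site. The bond between those two carbons was therefore expected to be the more developed one at the saddle point, while the bond from oxygen to the inner alkene carbon was expected to stay longer. The forecaster argued that the carbonyl group would steady whatever partial charge was left on that inner carbon. On the energy, the forecaster reasoned that the s-cis arrangement would keep carbonyl and alkene conjugated, which should help charge flow between the partners. With an unsubstituted methylene end and such an alkene, the barrier was expected to be an easy one. The forecaster judged that both new bonds would still be long against their final single-bond lengths, so the saddle point should look like the reactants and come early.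

Now we draw what is on the board. To fix names, partner A is `[CH2:1]=[N+:9]([O-:8])CC`, which bears C1, O8 and N9, and partner B is `[CH2:3]=[CH:2]C(=O)C(F)(F)F`, which bears C2 and C3. The whole step is `CC[N+:9](=[CH2:1])[O-:8].O=C(C(F)(F)F)[CH:2]=[CH2:3]>>CC[N:9]1[CH2:1][CH2:3][C@H:2](C(=O)C(F)(F)F)[O:8]1`. Two bonds form, C1-C3 and O8-C2, and the product `CC[N:9]1[CH2:1][CH2:3][C@H:2](C(=O)C(F)(F)F)[O:8]1` holds a ring of five atoms. In the drawing, C1-N9 drops to a single bond and C3-C2 drops to a single bond. The reacting atoms make a ring of five atoms at the transition state, which is exo and has the trifluoroacetyl carbonyl s-cis to the reacting double bond beside it.

We start with geometry. The optimised saddle point has C1-C3 measuring 2.02 Å at the transition state. On that carbon-carbon distance, the forecast of 2.15 Å for C1-C3 came out 0.13 Å too long, which counts as a hit. The other contact comes next, and the same structure has O8-C2 measuring 2.38 Å. The forecast of 2.40 Å for O8-C2 came out 0.02 Å too long, which counts as a hit. For scale, the ring once closed has C1-C3 measuring 1.54 Å at the product end of the path and O8-C2 measuring 1.44 Å.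

What moves at the saddle point? The structure carries a single imaginary frequency of 416i cm-1, and of the stretching of the two forming bonds in the imaginary mode, C1-C3 makes up 93%.

How far have the bonds come? A word on definitions: the bond orders are of Wiberg's kind, in the IAO basis and the charges are IAO charges, at B3LYP-D3(BJ)/def2-SVP. By that count C1-C3 has covered 48% of the way to its product bond order at the transition state, and O8-C2 has covered 23% of the way to its product bond order. Over both, the two forming bonds have made 36% of their change in bond order on average. As for where the saddle point lies on the path, the blind forecast that the transition state would be early holds: the saddle point is early.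

We turn to energies, and here our convention needs saying: energies are given in electronic energy at ωB97M-V/def2-TZVP//B3LYP-D3(BJ)/def2-SVP in the gas phase, unless something else is named, and a barrier is counted from the complex of the two partners. We can look at the parts of the climb from the separated molecules, where the 11.4 kcal/mol of electronic energy to distort partner A, the 9.1 kcal/mol of electronic energy to distort partner B and the electronic interaction energy of -22.9 kcal/mol between them add up to the barrier of -2.4 kcal/mol in electronic energy above the separated molecules at B3LYP-D3(BJ)/def2-SVP in the gas phase. The frontier orbitals of the two molecules can be set side by side as well: the gap from the HOMO of partner B to the LUMO of partner A at B3LYP-D3(BJ)/def2-SVP, 7.2 eV, is larger than the gap from the HOMO of partner A to the LUMO of partner B at B3LYP-D3(BJ)/def2-SVP, 3.5 eV. At the far end of the path the calculation finds a reaction energy of -21.9 kcal/mol in electronic energy between the minima at the two ends of the path at ωB97M-V/def2-TZVP//B3LYP-D3(BJ)/def2-SVP in the gas phase. That leaves the height of the saddle point itself, for which we get a barrier of 14.1 kcal/mol in electronic energy above the complex of the two partners at ωB97M-V/def2-TZVP//B3LYP-D3(BJ)/def2-SVP in the gas phase. Against this number, the blind forecast of 11.0 kcal/mol for the barrier in electronic energy above the complex of the two partners at ωB97M-V/def2-TZVP//B3LYP-D3(BJ)/def2-SVP in the gas phase came out 3.1 kcal/mol too low.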